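In `C1CC1[N+:5](=[CH2:2])[O-:3].C[C:4]#[CH:8]>>C[C:4]1=[CH:8][CH2:2][N:5](C2CC2)[O:3]1` two bonds have to be made, C2-C8 and O3-C4, and no bond is broken outright as drawn: C2-N5 drops to a single bond and C8-C4 drops to a double bond. The step drawn here, read from left to right, is a 1,3-dipolar cycloaddition of a nitrone to an alkyne.

Take the nitrone. C2 is a carbon with two hydrogens, joined to N5 by the double bond. N5 holds a formal positive charge and carries a cyclopropyl group, a three-membered carbon ring. None of the bonds of that ring stands among those that change. O3 is attached to N5 by a single bond and holds a formal negative charge, so the molecule as a whole is neutral.

The alkyne is propyne. C4 and C8 are the two carbons of its triple bond. C4 carries the methyl group and no hydrogen, while C8 is the terminal carbon, with one hydrogen. Beyond the reacting atoms, then, each molecule has one group: the cyclopropyl group on N5 and the methyl group on C4.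

The drawing also fixes which end meets which. C2 is joined to the terminal carbon C8, and O3 is joined to C4, the carbon with the methyl group.

What is new in the product is a five-membered ring made of C2, C8, C4, O3 and N5, with one double bond in it, between C4 and C8. The formal charges are gone: N5 is a neutral nitrogen with three single bonds, to C2, to O3 and to the cyclopropyl group. C4 now bears O3 beside its methyl group, and C2 is a ring carbon that still has its two hydrogens.

B3LYP-D3(BJ)/def2-SVP for energies, geometries and harmonic frequencies alike, ideal gases at 298.15 K and 1 atm each; in this class two molecules meet at the saddle point, and barriers count from the separated molecules. Added here are the changes in zero-point energy and thermal enthalpy and the entropy term, which is minus the temperature times the change in entropy. A correction of +12.2 kcal/mol leads from 9.3 kcal/mol in electronic energy to 21.5 kcal/mol in free energy. Two molecules become one unit at the saddle point, so free motion turns into vibration: the entropy term alone comes to +11.6 kcal/mol. 201 reactions counted for the class: a median correction of +13.1 kcal/mol, four in five between +12.0 kcal/mol and +14.2 kcal/mol; here it lies inside that range. Among these reactions a correction of +13.1 kcal/mol brought the electronic barrier to the one in free energy, within a margin of 1.1 kcal/mol, in at least four cases in five. For this reaction the sum is 22.4 kcal/mol, the computed barrier 21.5 kcal/mol: a gap of 0.9 kcal/mol, inside the margin.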